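The ring of atoms in which the bonds change belongs to the saddle point of `C[C@H:7]1[CH2:8][C@@:2]2(O)C[C@@H:1]12>>C[CH:7]=[CH2:8].O[C:2]1=[CH:1]C1`: there the reacting atoms C7, C8, C2 and C1 form a ring of four atoms. Two carbon-carbon bonds break and two carbon-carbon single bonds become double bonds: this step and the other members of its class, steps that start from one molecule, taken from two public data sets and computed anew, share this pattern of bonds. Membership goes by the changing bonds and by which of them share an atom, not by what else the molecule bears; the largest member has 10 non-hydrogen atoms. The reactant, `C[C@H:7]1[CH2:8][C@@:2]2(O)C[C@@H:1]12`, is a bicyclic alcohol with five ring carbons. C7, C8, C2 and C1 make up its four-membered ring, and C2, C1 and an unlabelled methylene carbon make up its three-membered ring, the two rings sharing C2-C1. C7 carries a methyl group and one hydrogen, C8 is a methylene carbon, C1 carries one hydrogen, and C2 carries the hydroxyl group and has no hydrogen. Two opposite bonds of the four-membered ring are lost: C7-C1 breaks and C8-C2 breaks. Of the other two bonds in that ring, C7-C8 rises to a double bond and C2-C1 rises to a double bond. The products are two molecules. Propene, `[CH2:8]=[CH:7]C`, has its new double bond between C7, with its methyl group, and C8, a methylene end. The other, `O[C:2]1=[CH:1]C1`, is a cyclopropenol: its three-membered ring now holds the double bond, with the hydroxyl group on C2 and one hydrogen on C1. The two barriers are taken from the minimum at the reactant end of the path; one level serves throughout, B3LYP-D3(BJ)/def2-SVP, for geometries and harmonic frequencies too; free energies are for an ideal gas at 1 atm, 298.15 K; in this class one molecule passes through the saddle point. To the electronic barrier are added the changes in zero-point energy and thermal enthalpy and the entropy term, which is minus the temperature times the change in entropy. The electronic barrier of this step, 96.4 kcal/mol, becomes 91.5 kcal/mol in free energy: the correction amounts to -4.9 kcal/mol. One molecule keeps its translation and nearly all its rotation: the entropy term alone comes to -1.0 kcal/mol. The class is counted over 63 steps: their median correction is -3.3 kcal/mol, and four in five of them fall between -5.0 kcal/mol and -1.7 kcal/mol; the step told here lies inside that range. A margin of 1.7 kcal/mol around the electronic barrier less 3.3 kcal/mol took in at least four in five of these steps: keep it for a further step. For this step the median correction gives 93.1 kcal/mol, the computed barrier 91.5 kcal/mol: a gap of 1.6 kcal/mol, inside the margin.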